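`C1([C@@]2(C)CC[C@@H]([C@@](C)(CC3=CC(=O)C(=CC3=O)[NH:8][C@H:9]3[C@@H:6]([O:3][C@H:11]([CH2:2]O)[C@H:4]([C@@H:1]3[OH:10])[OH:7])[OH:5])[C@@H]2CCC=1)C)C`

The part that moves is the sugar ring C9-C6-O3-C11-C4-C1, with O3 as its ring oxygen. The whole molecule is drawn here: `C1([C@@]2(C)CC[C@@H]([C@@](C)(CC3=CC(=O)C(=CC3=O)[NH:8][C@H:9]3[C@@H:6]([O:3][C@H:11]([CH2:2]O)[C@H:4]([C@@H:1]3[OH:10])[OH:7])[OH:5])[C@@H]2CCC=1)C)C`. Through N8 the ring carries a quinone, and a methylene link ties that quinone to a fused pair of carbon rings. C6 is bonded to both O3 and O5, and C11 carries a hydroxymethyl arm through C2. Behind both energies and geometries stands OrbMol v2, a neural network potential. N8 on C9 is equatorial, O5 on C6 is equatorial, C2 on C11 is equatorial, O7 on C4 is equatorial and O10 on C1 is equatorial in the starting chair. No bond forms or breaks: this is a tetrahydropyran ring moving out of its chair. From the chair the ring moves to a twist-boat.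

Working from the drawing alone, the forecaster reasoned that this chair was the most comfortable form the ring could take, and that leaving it relieved no axial crowding and only cost energy. The crest, the forecaster thought, lay near a half-chair or envelope, where eclipsed bonds made torsional strain the main charge, softened a little by O3 and stiffened by the dense substitution. In the gas phase the hydroxyls O5, O10 and O7 and the arm on C2 were taken to form a chain of weak hydrogen bonds in the chair, which twisting stretched, while the twist-boat brought other pairs together and offered new, stronger contacts. The forecaster also credited O5 on C6 with some stabilisation if it turned pseudoaxial, through a better interaction with O3, and set that against part of the strain. The aminoquinone on N8 was expected to swing away with little change, and the remote terpene portion was treated as a spectator. The crest was accordingly placed a little above the parent ring's value, and the twist-boat somewhat below the parent ring's value.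

The potential approximates ωB97M-V in def2-TZVPD. The calculation traced the ring's path from minimum to minimum. Gas-phase electronic energy is meant, counted from the first minimum. The ring makes a climb of 7.6 kcal/mol to the saddle point. A single starting conformer stands behind the barrier. The forecast of 10.5 kcal/mol for the barrier proved 2.9 kcal/mol too high. The second minimum sits 3.2 kcal/mol above the first. The ring then pays 4.4 kcal/mol for the reverse step. On the end minus the start the forecaster offered 6.0 kcal/mol, which is 2.8 kcal/mol too high. The ring's puckering amplitude goes from 0.58 Å in the chair to 0.54 Å at the top and to 0.72 Å in the twist-boat. The opposite chair lies beyond this step and was not calculated.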